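How far apart do two kinds of calculation put the barrier of this step on one set of geometries, and what should I allow for on a next step like it?

In `CC1[CH:3]=[CH:5]1.[H]/N=[CH:7]/[O:1]C>>[H]/N=[CH:7]/[CH:5]1C(C)[CH:3]1[O:1]C`, the bonds to be made are C7-C5 and C3-O1, and the bond to be broken is C7-O1. The steps of one class all share one pattern of changing bonds between the same elements; in this step a carbon-carbon bond forms, a carbon-oxygen bond forms, a carbon-oxygen bond breaks and a carbon-carbon double bond becomes a single bond; the members are steps that start from two molecules, taken from a public data set and computed anew. In the steps of one class the same bonds change and the same ones share an atom; the members have at most 10 non-hydrogen atoms.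

The first reactant is a methylcyclopropene, a three-membered carbon ring. C3 and C5 are the two ring carbons joined by the double bond, and each carries one hydrogen. The third ring carbon, bonded to both of them, carries the methyl group and one hydrogen. The second reactant is an open chain of four heavy atoms: a nitrogen bearing one hydrogen is double-bonded to C7, and C7 carries one hydrogen and the oxygen O1, whose other neighbour is a methyl group. In the ring, C3-C5 drops to a single bond. At the saddle point the reacting atoms form a ring of four atoms: C3, C5, C7 and O1. The product is a cyclopropane with two new substituents: C5 bears the imine carbon C7, and C3 bears the methoxy group through O1.

Electronic energies in the gas phase, barriers from the separated molecules; both levels on geometries from B3LYP-D3(BJ)/def2-SVP. The barrier of this step: 59.2 kcal/mol at M06-2X/def2-TZVP; 57.0 kcal/mol at ωB97M-V/def2-TZVP; the move, -2.2 kcal/mol. Its class, 179 steps computed alike, has a median of -2.8 kcal/mol for that change, with eight of ten from -4.1 kcal/mol to -1.7 kcal/mol: this step lies inside that span. The barrier at M06-2X/def2-TZVP with the class's median added came within 1.3 kcal/mol of the barrier at ωB97M-V/def2-TZVP in eight of ten or more of these steps: allow for as much on a next step of the class. If nothing is added, this step's barrier at M06-2X/def2-TZVP is 2.2 kcal/mol off the one at ωB97M-V/def2-TZVP; with the median added the sum reads 56.4 kcal/mol and misses by 0.6 kcal/mol: within the allowance. This step belongs to the 179 steps counted.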